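`CC[C@H](NC(=O)c1n[n:3](-[c:1]2c3ccc(Cl)cc3nc[cH:7]2)[c:10](-[c:2]2[c:8]([O:5]C)ccc[c:11]2[O:6]C)[cH:4]1)C(=O)O`

The account opens with the groups beside the moving part, here a dimethoxyphenyl ring held on the pyrazole carbon C10: `CC[C@H](NC(=O)c1n[n:3](-[c:1]2c3ccc(Cl)cc3nc[cH:7]2)[c:10](-[c:2]2[c:8]([O:5]C)ccc[c:11]2[O:6]C)[cH:4]1)C(=O)O`

Next to the axis, N3 bears an aryl ring, C4 bears a hydrogen, C8 bears a methoxy group and C11 bears a methoxy group. The aryl ring on N3 is a chloroquinoline, attached through its carbon C1, with C7 as the ring neighbour of C1. The remaining pyrazole carbon holds an amide, and the amide nitrogen leads to a stereocentre with an ethyl group and a carboxylic acid. The moving part is the bond C2-C10, which joins the six-membered dimethoxyphenyl ring to the five-membered pyrazole. The step is a turn around the bond that joins two aromatic rings, through the plane. O5 sits on C8 and O6 sits on C11, and each of these oxygens carries a methyl group. Going through the plane brings C8 past C4 and C11 past N3. The neural network potential OrbMol v2 yielded both geometries and energies.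

Working from the drawing alone, the forecaster judged the two sides of C10 to be unequal, with the small H4 on one flank and the bulky chloroquinoline on the other. The dimethoxyphenyl ring was placed at the outset almost perpendicular to the pyrazole, with O5 and O6 both avoiding their neighbours and conjugation too weak to pull the rings flat. A weak lean of H4 toward O5 and an offset of the electron-rich ring against the strongly twisted quinoline suggested a stop a little short of a right angle. At the top, O5 was judged to press on H4 in a moderate contact, partly eased by weak attraction, while O6 ran into C1 and the face of the quinoline, which could stay roughly perpendicular. Relief was sought in the wide splay of the outer bonds of the five-membered ring, in methyl groups pointing away from the contacts, and in bending of the rings and opening of the central angles. On that reasoning the forecaster put the barrier beneath that of a biaryl with bulky groups at every ortho position, yet still substantial.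

The calculation follows one path, from the outset over the top to the finish. The twist about C2-C10 runs from about 60° at the outset to 6° at the top and to about 60° at the finish. For the twist at the start the forecast came to 76°, about 16° too wide. The torsion C8-C2-C10-N3 is 173° at the top. Where C8 passes C4, O5···H4 closes to 2.06 Å at the top, and at the top, where C11 meets N3, O6···C1 is down to 2.47 Å. The angle C11-C2-C10 moves from 121° at the outset to 124° at the top and to 121° at the finish. The group joined through N3-C1 turns as well. Energies along the same path come next.

The zero is the starting minimum, with gas-phase electronic energy, except where stated. The computation shows a climb of 14.3 kcal/mol in electronic energy to the saddle point, together with a barrier of 15.2 kcal/mol in free energy at 298 K, Grimme's treatment of low modes. The path was traced from a single initial conformer. The guess for the barrier in electronic energy, 18.0 kcal/mol, lay 3.7 kcal/mol too high. The potential approximates ωB97M-V/def2-TZVPD. The end minus the start comes to 0.4 kcal/mol in electronic energy, and the two count as level, and the free energy of the step at 298 K comes to 0.5 kcal/mol. A second flat form, C8 beside N3, was left out.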